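Student: Where along the path does the transition state of this ring closure lie, and how high is it?

Tutor: Begin with the drawn structures. The reactant `C/[C:7]([CH:5]=[C:2](N)N)=[CH:9]/N` is an open chain of four carbons, C2, C5, C7 and C9. C2 carries two amino groups, C9 carries one amino group and a hydrogen, C7 carries a methyl group, and C5 carries only a hydrogen. In the product `C[C:7]1=[CH:5][C:2](N)(N)[CH:9]1N` the two chain ends are joined, so the ring has four atoms. C2-C9 forms as a new bond. C2-C5 drops to a single bond, C7-C5 rises to a double bond, and C7-C9 drops to a single bond. The reacting atoms form a ring of four atoms at the transition state too.

What would one expect from the structures alone? The forecaster reasoned that the four carbons reorganise in a single pericyclic event, so the path should show no intermediate. The forecaster argued that the amino lone pairs conjugate with the open chain, and that this conjugation would be lost once C2 and C9 become saturated. It reasoned that the four-membered ring would add a further cost, so the product should lie above the reactant. The forecaster concluded that the transition state should then look like the product. The forecaster expected the barrier to sit somewhat above that of an unsubstituted chain.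

Now walk the path from the reactant end. Two conventions come in here: the charges are IAO charges and the bond orders are of Wiberg's kind, in the IAO basis, and energies are given in electronic energy at B3LYP-D3(BJ)/def2-SVP in the gas phase, unless something else is named, and a barrier is counted from the minimum at the reactant end of the path.

The thing to watch is the gap between the two chain ends. On the way up, 25% into the stretch of the path in which the bonds change, the electronic energy at B3LYP-D3(BJ)/def2-SVP in the gas phase stands at 45.2 kcal/mol above the minimum at the reactant end of the path; C2-C9 is 2.46 Å long (bond order 0.18).

Where is the top? The calculation places it as follows: the transition state comes at 52% of the stretch of the path in which the bonds change. On the position: the blind forecast that the transition state would be late does not hold: judged by how far the bond changes have come, the transition state is central.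

How high is the top? The calculation gives a barrier of 51.4 kcal/mol in electronic energy above the minimum at the reactant end of the path at B3LYP-D3(BJ)/def2-SVP in the gas phase. Beside it stands a barrier of 53.3 kcal/mol in electronic energy above the minimum at the reactant end of the path at ωB97M-V/def2-TZVP//B3LYP-D3(BJ)/def2-SVP in the gas phase. On the height: the blind forecast of 42.0 kcal/mol for the barrier in electronic energy above the minimum at the reactant end of the path at B3LYP-D3(BJ)/def2-SVP in the gas phase came out 9.4 kcal/mol too low.

Beyond the top, look again at the same pair of carbons and at the energy. On the product side, 75% into the stretch of the path in which the bonds change, the electronic energy at B3LYP-D3(BJ)/def2-SVP in the gas phase stands at 45.7 kcal/mol above the minimum at the reactant end of the path; C2-C9 is 1.98 Å long (bond order 0.66).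

How many stages does the path have? On its shape: the blind forecast that the path would run in one stage holds: the path runs in one stage.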